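Bonds to make and break in `C[C:7](=O)[O:4]/[C:9](C)=[CH:6]\[C:5](C(F)F)=[O:1]>>C[C:7](=O)[O:1]/[C:5](C(F)F)=[CH:6]\[C:9](C)=[O:4]`: O1-C7 forms and O4-C7 breaks. That is one new bond and one lost bond, both at the acetyl carbon C7.

Now the left side, atom by atom. C7 carries a methyl group and an unlabelled carbonyl oxygen, and it is joined to O4. O4 links C7 to C9. C9 carries a methyl group and is double-bonded to C6, the one carbon of the chain with a hydrogen. C6 is joined to C5, and C5 carries the difluoromethyl group and the ketone oxygen O1.

Useful way to see it: O4, C9, C6, C5 and O1 make a chain of five atoms with an oxygen at each end. On the left the acetyl group is on the O4 end and O1 is the free end. On the right the acetyl group is on the O1 end and O4 is the free end.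

The chain has to reorganise to allow this. C9-O4 rises to a double bond. C6-C9 drops to a single bond. C5-C6 rises to a double bond. O1-C5 drops to a single bond. Note for later: the left side has its chain double bonds at C6-C9 and O1-C5, the right side at C5-C6 and C9-O4.

Both sides have the same kinds of bonds: one acetyl group on oxygen, one ketone, one carbon-carbon double bond. What differs is the group on the ketone carbon: difluoromethyl on C5 in the reactant, methyl on C9 in the product. As drawn, O4 and C5 stand on the same side of the double bond in the reactant, and O1 and C9 stand on the same side of it in the product.

All of this is one reaction step, with one saddle point between two minima. How high is that saddle point?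

Each number in a solvent rests on single points at the gas-phase geometries, in electronic energy at B3LYP-D3(BJ)/def2-SVP, and is set against the gas phase; the barrier is counted from the minimum at the reactant end of the path; up to 0.5 kcal/mol counts as about the same. The calculation gives the shift of the acetyl group from O4 to O1 a barrier of 13.1 kcal/mol in the gas phase. In acetonitrile the conductor-like model raises the barrier by 0.4 kcal/mol and SMD lowers it by 0.1 kcal/mol: both count as about the same as in the gas phase. In toluene the conductor-like model raises the barrier by 0.2 kcal/mol and SMD lowers it by 0.2 kcal/mol: both count as about the same as in the gas phase. Between the two solvents in the conductor-like model the barrier differs by 0.2 kcal/mol, which counts as about the same. Charges are IAO charges. The labelled atoms are the five atoms of the chain, O4, C9, C6, C5 and O1, plus the acetyl carbon C7: O1-C7 forms, O4-C7 breaks, C5-C6 and C9-O4 rise to double bonds, and O1-C5 and C6-C9 drop to single bonds. The labelled atoms bear 0.14 e more charge, whatever its sign, at the transition state than at the reactant end of the path. Take 100 steps computed alike whose labelled atoms bear over 0.10 e more charge, signs aside, at the transition state: acetonitrile in the conductor-like model lowers the barrier in 71 of them, leaves it about the same in 20 and raises it in 9; this step is among the 20 with about the same barrier; in SMD acetonitrile leaves this step's barrier about the same.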